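In `C[C:3](C)=[CH:6][CH2:9][S@:7](C)=[N:2]C(=O)C1CC1>>C[C:3](C)([CH:6]=[CH2:9])[N:2](C(=O)C1CC1)[S:7]C`, C3-N2 has to form and C9-S7 has to break. The step drawn here, read from left to right, is a [2,3] rearrangement of an allyl sulfilimine to an N-allyl sulfenamide. On the left stands the allyl sulfilimine. Its sulfur, S7, carries a methyl group and the allyl chain through C9, a methylene carbon; it is drawn with a double bond to N2 and with a stereo mark. N2 carries an acyl group whose carbonyl carbon is joined to a cyclopropane ring. Along the chain, C9 is joined to C6, a carbon with one hydrogen, and C6 is double-bonded to C3, which bears two methyl groups. On the right stands the N-allyl sulfenamide. N2 has three single bonds here: to C3, to S7 and to the carbonyl carbon. S7 has two partners, its methyl group and N2, and it is drawn with no stereo mark. C3-C6 drops to a single bond, and C6-C9 rises to a double bond. C3 now carries four groups: the two methyl groups, N2 and a vinyl group, and C9 is the methylene end of that vinyl group. A reaction energy is the difference between the reactant and the product, each at its lowest located minimum; the geometries come from B3LYP-D3(BJ)/def2-SVP and stay the same at both levels; the comparison is of electronic energies in the gas phase. The reaction energy of this step is -17.2 kcal/mol at B3LYP-D3(BJ)/def2-SVP, -11.0 kcal/mol at ωB97M-V/def2-TZVP; the shift is +6.2 kcal/mol. Among the 70 steps counted for this class, shifts run from +5.8 kcal/mol to +8.2 kcal/mol in eight cases of ten, with a median of +6.8 kcal/mol; among those counted, this step lies inside that span. With a further step of this class in hand, add 6.8 kcal/mol to its reaction energy at B3LYP-D3(BJ)/def2-SVP to estimate the one at ωB97M-V/def2-TZVP, with a margin of 1.4 kcal/mol (how far that span reaches from its median); such a margin covers the move from one level to the other and says nothing of the error left at the second. This step by the rule: -17.2 kcal/mol plus 6.8 kcal/mol comes to -10.4 kcal/mol; at ωB97M-V/def2-TZVP the calculation gives -11.0 kcal/mol, a gap of 0.6 kcal/mol, inside the margin; the rule aside, 6.2 kcal/mol separates the value at B3LYP-D3(BJ)/def2-SVP from the value at ωB97M-V/def2-TZVP.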